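The problem as it is set: methyl isocyanate and methacrylic acid are to give one product, `C[N:6]=[C:5]=O.C=[C:1](C)[C:4](=O)O>>C=[C:1](C)[C:5](=O)[N:6](C)[C:4](=O)O`. How high is the barrier, and what kind of transition state does the step have? The answer is wanted in the following convention. The saddle point and the energies are the RGD1 data set's: electronic energies at B3LYP-D3/TZVP in the gas phase, each side as the set optimised it, each molecule on its own. The set assigned the saddle point to this reaction with a trained classifier and reports no path followed from it at a DFT level. Bond orders (Wiberg, IAO basis) and IAO charges are ours, at B3LYP-D3(BJ)/def2-SVP on the set's geometries.

What has to be known at the start is which bonds change. Reading the drawn structures, C1 bears the carboxyl carbon C4 in the acid and the isocyanate carbon C5 in the product. C4-C1 breaks, C5-C1 forms and N6-C4 forms. The reacting atoms C1, C4, N6 and C5 make a ring of four atoms at the saddle point.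

What would one expect for the cost? The forecaster reasoned that C4-C1 joins two trigonal carbons and should be strong, with nothing in the acid to weaken it beforehand. It reasoned that the carboxyl group should migrate poorly, since it was thought to lack a lone pair able to bridge. The forecaster argued that the four-membered arrangement would force poor overlap, so the barrier should lie beyond thermal reach. For the lengths, the forecaster expected C5-C1 to be long and expected N6-C4 to be the shorter of the two forming bonds.

How high, then? The computed structures give a 60.7 kcal/mol barrier above the separate reactants. The blind forecast of 62.0 kcal/mol for the barrier lies 1.3 kcal/mol over the calculated value and counts as a hit. What does the step return? The same energies yield a reaction energy that comes to -10.6 kcal/mol. The way back has a 71.3 kcal/mol reverse barrier above the product.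

How close are the ring atoms? The optimised saddle point has 1.94 Å for C5-C1 and 1.56 Å for N6-C4 and 1.68 Å for C4-C1 at the transition state. For the carbon-carbon contact, the forecast of 2.10 Å for C5-C1 is 0.16 Å longer than the calculated value. The forecast of 1.95 Å for N6-C4 is 0.39 Å longer than the calculated value.

How far has each bond come? In bond order, N6-C4 has made 65% of its change in bond order, and C5-C1 has made 39% of its change in bond order. As for the breaking bond, C4-C1 has made 29% of its change in bond order. What remains is where the saddle point stands: on average the three forming and breaking bonds stand at 44% of their change in bond order, and this is a central transition state.

In short: a barrier of 60.7 kcal/mol above the separate reactants at B3LYP-D3/TZVP; a central transition state.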